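Let us start with what the board shows. On the left we have `C=C[N:4]=[N+:9]=[N-:7]`, with a vinyl group on N4, N9 in the middle of the azide and N7 bare at the end. Beside it stands `CC(C)OC[C:8]#[CH:2]`, a terminal alkyne: C2 carries its hydrogen, and C8 carries the arm, a methylene group joined through oxygen to an isopropyl group.

So each molecule has two distinct ends, and there are two ways of laying one over the other. Two bonds form on either path, and either way the product has a five-membered ring. On one path N7-C8 and N4-C2 form, which we write out as `C=C[N:4]=[N+:9]=[N-:7].CC(C)OC[C:8]#[CH:2]>>C=C[n:4]1[n:9][n:7][c:8](COC(C)C)[cH:2]1`. This puts the substituted carbon at the terminal nitrogen and gives `C=C[n:4]1[cH:2][c:8](COC(C)C)[n:7][n:9]1`, with the vinyl group and the arm on ring atoms that are apart. On the other path N4-C8 and N7-C2 form, as in `C=C[N:4]=[N+:9]=[N-:7].CC(C)OC[C:8]#[CH:2]>>C=C[n:4]1[n:9][n:7][cH:2][c:8]1COC(C)C`. This puts the substituted carbon at the substituted nitrogen and gives `C=Cn1nncc1COC(C)C`, with the vinyl group and the arm on neighbouring ring atoms.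

Here a blind forecast has something to say. From the structures alone, the arm on C8 should polarise the alkyne only weakly. The forecaster reasoned that the two transition states would sit close together. The forecaster argued that the arm would have to approach the vinyl-bearing N4 on the path joining C8 to N4. Two neighbouring substituents should push that barrier up slightly. The forecaster expected that the path with the substituted carbon at the terminal nitrogen would have the lower barrier.

Unless the sentence names something else, read every energy as electronic energy at ωB97M-V/def2-TZVP on geometries from B3LYP-D3(BJ)/def2-SVP in the gas phase and every barrier as measured from the separated molecules. The blind forecast that the substituted carbon at terminal nitrogen path would have the lower barrier does not hold: the barrier in electronic energy above the separated molecules at ωB97M-V/def2-TZVP//B3LYP-D3(BJ)/def2-SVP in the gas phase on the substituted carbon at terminal nitrogen path, 19.2 kcal/mol, is higher than that on the substituted carbon at substituted nitrogen path, 18.0 kcal/mol. On the size of the gap, the blind forecast of 1.3 kcal/mol for the gap by which the substituted carbon at terminal nitrogen path would lie below the other, both barriers taken in electronic energy above the separated molecules at ωB97M-V/def2-TZVP//B3LYP-D3(BJ)/def2-SVP in the gas phase, came out 2.5 kcal/mol too large.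

Setting the two paths side by side, the barrier in electronic energy above the separated molecules at ωB97M-V/def2-TZVP//B3LYP-D3(BJ)/def2-SVP in the gas phase of the substituted carbon at terminal nitrogen path lies 1.2 kcal/mol above that of the substituted carbon at substituted nitrogen path. The substituted carbon at substituted nitrogen path is favoured over the substituted carbon at terminal nitrogen path, of the paths computed. Turning to the two products, the reaction energy in electronic energy between the separate, relaxed molecules of the two sides at ωB97M-V/def2-TZVP//B3LYP-D3(BJ)/def2-SVP in the gas phase on the substituted carbon at substituted nitrogen path, -74.0 kcal/mol, and that on the substituted carbon at terminal nitrogen path, -73.9 kcal/mol, are about the same.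

Now we walk back to the saddle points and look at what each one is like. Charges are IAO charges and bond orders are Wiberg bond orders in the IAO basis, at B3LYP-D3(BJ)/def2-SVP. We begin with the position along the path: the transition state is early in both paths. Next we take the pair of new bonds on each path. Here N7-C8 and N4-C2 are about equally far along at the transition state of the substituted carbon at terminal nitrogen path, and N7-C2 and N4-C8 are about equally far along at the transition state of the substituted carbon at substituted nitrogen path. The synchronicity at the transition state of the substituted carbon at terminal nitrogen path, 0.98, is larger than that at the transition state of the substituted carbon at substituted nitrogen path, 0.92. The azide end and the overall progress come next: the two paths are about the same in the mean share of their change in bond order that the two forming bonds have made, the charge on N4 and the charge on N7, all at the transition state.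

That leaves the two alkyne carbons to compare. The calculation places -0.19 e on C2 at the transition state of the substituted carbon at terminal nitrogen path and -0.05 e on C8. Over on the other path, the same two atoms carry -0.22 e on C2 at the transition state of the substituted carbon at substituted nitrogen path and -0.02 e on C8.

Last of all we step back to the geometries themselves, where the barrier in electronic energy above the separated molecules at B3LYP-D3(BJ)/def2-SVP in the gas phase on the substituted carbon at terminal nitrogen path, 12.8 kcal/mol, is higher than that on the substituted carbon at substituted nitrogen path, 10.4 kcal/mol.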